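Notes to self. The methoxy member: `COc1ccc[c:1]([O:2]/[C:8](C)=[N:4]/C)c1>>COc1ccc[c:1]([N:4](C)[C:8](C)=[O:2])c1`. The methoxycarbonyl member: `COC(=O)c1ccc[c:1]([O:2]/[C:8](C)=[N:4]/C)c1>>COC(=O)c1ccc[c:1]([N:4](C)[C:8](C)=[O:2])c1`. As drawn, from left to right, either reaction is a Chapman rearrangement.

One group differs between the two structures: the ring substituent is methoxy in the methoxy member and methoxycarbonyl in the methoxycarbonyl member. Everything else in the drawings is the same. Each reactant is an aryl imidate: a benzene ring whose carbon C1 carries O2, and O2 is joined to C8. C8 bears a methyl group and is double-bonded to N4, and N4 bears a methyl group of its own. In both reactions the new bond is C1-N4, and C1-O2 breaks. Inside the chain, O2-C8 rises to a double bond and C8-N4 drops to a single bond. The two methyl groups stay where they are, on C8 and on N4. The changed group stands on the ring, meta to C1: one ring carbon lies between C1 and the carbon that carries it. It sits on no atom that gains or loses a bond and on no neighbour of one; it is further off. The methoxy member's group is attached to the ring through its oxygen, the methoxycarbonyl member's through its carbonyl carbon. Each product is a tertiary amide: N4 carries the ring, its methyl group and C8, and C8 carries O2 as a carbonyl oxygen, plus its methyl group.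

Both members' barriers are counted from the reactant at its lowest located minimum; no structure is optimised anew for either level: the geometries are those of B3LYP-D3(BJ)/def2-SVP; the numbers compared are electronic energies in the gas phase; no lower barrier is named where the two lie within 1.0 kcal/mol. At B3LYP-D3(BJ)/def2-SVP one finds a barrier of 41.4 kcal/mol for the methoxy member and of 40.0 kcal/mol for the methoxycarbonyl member; the methoxycarbonyl member's is the lower by 1.4 kcal/mol. For the methoxy member the barrier at ωB97M-V/def2-TZVP is 39.6 kcal/mol, for the methoxycarbonyl member it is 40.4 kcal/mol, a gap of 0.8 kcal/mol: too close to call. The methoxy member's barrier moves by -1.8 kcal/mol from B3LYP-D3(BJ)/def2-SVP to ωB97M-V/def2-TZVP, the methoxycarbonyl member's by +0.4 kcal/mol; with its sign, as the methoxycarbonyl member's barrier less the methoxy member's, the gap reads -1.4 kcal/mol and then +0.8 kcal/mol: a move of 2.2 kcal/mol. Taking the counted pairs of the class together, 178 pairs of 132 reactions, by size, the median move is 0.5 kcal/mol for a barrier and 0.5 kcal/mol for a gap, and eight gaps of ten move by 1.0 kcal/mol or less; 99 of the pairs have a gap that is called at B3LYP-D3(BJ)/def2-SVP: at ωB97M-V/def2-TZVP the order is kept in 79 of these, turned round in none and too close to call in 20; this pair is among those counted. For a further pair of this class, the gap at ωB97M-V/def2-TZVP is usually found within 1.0 kcal/mol of the gap at B3LYP-D3(BJ)/def2-SVP; the barriers themselves move no further in this class: 0.5 kcal/mol in the median against 0.5 kcal/mol; the 1.0 kcal/mol comes from the spread of the gaps' moves and holds nothing of the error of either level. Here the gap moves by 2.2 kcal/mol and so lies beyond the 1.0 kcal/mol that eight of ten keep; the pair's order, called at B3LYP-D3(BJ)/def2-SVP, comes too close to call at ωB97M-V/def2-TZVP.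

How often such an estimate holds was counted on some computed cases of the class; for further cases it may hold less often.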